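In `[H]/N=[CH:6]\OC(N)=O.O=[C:9]=[O:1]>>[H]/N=[C:6](\OC(N)=O)[C:9](=O)[OH:1]`, the reacting carbon C6 carries the hydrogen H6, a doubly bonded nitrogen with one hydrogen of its own, and the oxygen of a carbamate group; the reacting carbon C9 is double-bonded to O1 and to a further oxygen. A carbon-carbon bond forms, a hydrogen-oxygen bond forms, a carbon-hydrogen bond breaks and a carbon-oxygen double bond becomes a single bond: this step and the other members of its class, steps that start from two molecules, taken from a public data set and computed anew, share this pattern of bonds. The sorting looks at the changing bonds and at which of them share an atom, at nothing beyond in the molecules; the members hold up to 10 non-hydrogen atoms. The molecule `[H]/N=[CH:6]\OC(N)=O` is a carbamate whose single-bonded oxygen joins the carbamate carbonyl carbon to the imine carbon C6, and the amino group of the carbamate stands on that carbonyl carbon. The partner `O=[C:9]=[O:1]` is carbon dioxide, with C9 as its central carbon and O1 as one of its two oxygens. Between these molecules, C9-C6 forms as the new carbon-carbon bond. C6-H6 breaks, and O1-H6 forms as the new bond at oxygen. C9-O1 drops to a single bond. At the saddle point the reacting atoms C6, C9, O1 and H6 form a ring of four atoms. The product `[H]/N=[C:6](\OC(N)=O)[C:9](=O)[OH:1]` bears a carboxylic acid group on C6 in the place of H6, with the former H6 now on O1. The two barriers are taken from the separated molecules; one level serves throughout, B3LYP-D3(BJ)/def2-SVP in the gas phase, for geometries and harmonic frequencies too; in this class two molecules meet at the saddle point. To the electronic barrier is added the change in zero-point energy, the energy that a molecule's vibrations keep even at absolute zero. This step's barrier: 75.7 kcal/mol in electronic energy, 72.9 kcal/mol with zero-point energy; the correction is -2.8 kcal/mol. -2.0 kcal/mol is the median correction over 86 of the class's steps, and -2.9 kcal/mol to -1.0 kcal/mol holds four in five of them; the step told here lies inside that range. Taking 2.0 kcal/mol off the electronic barrier of each of these steps gave the one with zero-point energy to within 1.0 kcal/mol in at least four cases in five: the margin to keep. Checked on this step itself: 73.7 kcal/mol from the rule, 72.9 kcal/mol from the calculation, a distance of 0.8 kcal/mol, inside the margin.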